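A: Two molecules stand on the first side. One is acetonitrile, `CC#N`: a methyl group on a carbon that is triply bonded to nitrogen. Its partner is `NC(O)O`: one carbon that bears an amino group, two hydroxyl groups and one hydrogen. Neither has a ring or a formal charge as drawn.
B: With labels, please.
A: `C[C:7]#[N:3]` and `N[CH:9](O)[OH:5]`. C7 and N3 are the carbon and the nitrogen of the cyano group. C9 is the central carbon of the diol and Ha is the hydrogen on it. O5 is one of the hydroxyl oxygens and H5 is the hydrogen on O5.
B: Two hydroxyl groups, and one of them labelled. A word on the labels is due. The labels are carried from one step into the next, so that an atom has one label throughout. Where a molecule has several like atoms, which of them gets the label is our convention, no finding. From the first structure to the last, by the labels: H5-N3 and C7-O5 are there at the end and were not at the start; O5-H5 was there at the start and is not at the end; Ha-C7 forms and breaks again on the way; C9-Ha breaks and forms again on the way.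
A: That leaves the questions. What does each step change, and what molecule does it give? How far have the bonds come at each saddle point? How high is each barrier?
B: Take the first step.
A: In step 1 Ha-C7 and H5-N3 form and C9-Ha and O5-H5 break. Two bonds form and two break. At the saddle point the reacting atoms form a ring of six: C9, Ha, C7, N3, H5 and O5.
B: What stands on the product side?
A: Two molecules, `NC(=O)O` and `[H]/N=C/C`, with labels `N[C:9](O)=[O:5]` and `C/[CH:7]=[N:3]/[H]`. In the reactants Ha is on C9 and H5 is on O5. In the products Ha is on C7 and the former H5 is on N3. C9-O5 rises to a double bond. That molecule is carbamic acid. Where the cyano group stood there is now an imine: C7 and N3 are drawn with a double bond, and each bears a hydrogen.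
B: Which groups take no part?
A: The methyl group, the amino group and the unlabelled hydroxyl group are drawn alike on both sides.
B: How high is the saddle point with the ring of six?
A: The conventions come in front of the number. A barrier counts from the side before its step, each molecule optimised on its own; all energies are electronic energies, without zero-point or thermal corrections, at B3LYP-D3/TZVP in the gas phase. A trained classifier tied each saddle point to its reaction in the RGD1 data set, which reports no path followed from any of them at a DFT level; the energies, at B3LYP-D3/TZVP, are the set's own; bond orders and charges are ours, at B3LYP-D3(BJ)/def2-SVP on its geometries. For this double hydrogen transfer the calculation finds a barrier of 31.5 kcal/mol for step 1. Between its two sides stands a reaction energy of -9.6 kcal/mol for step 1.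
B: Four bonds to hydrogen change. How far has each come at the saddle point?
A: A word on the measure: the bond orders are of Wiberg's kind, in the IAO basis and the charges are IAO charges, at B3LYP-D3(BJ)/def2-SVP on the data set's geometries. The forming pair has an Ha-C7 bond order of 0.43 at the saddle point of step 1 and an H5-N3 bond order of 0.43. The breaking pair has a C9-Ha bond order of 0.48 and an O5-H5 bond order of 0.45. The optimised structure has Ha-C7 at 1.38 Å and H5-N3 at 1.30 Å and C9-Ha at 1.34 Å and O5-H5 at 1.19 Å.
B: And the two bonds of the ring that hold no hydrogen?
A: They show a C9-O5 bond order of 1.25 and a C7-N3 bond order of 2.35.
B: Now the second step. What is there to work with?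
A: The reactants are `[H]/[N:3]=[CH:7]/C` and `N[C:9](=[O:5])O`. By the labels, Ha is on C7, the imine carbon, and O5 is the carbonyl oxygen on C9. In step 2 Ha-C9 and C7-O5 form and C7-Ha breaks. Two bonds form and one breaks. At this saddle point the reacting atoms form a ring of four: C7, Ha, C9 and O5.
B: Does the hydrogen on the imine nitrogen take part?
A: It is drawn on the nitrogen on both sides of this step.
B: One molecule on the product side, then?
A: Yes: `[H]/N=C(/C)OC(N)O`, with labels `C/[C:7](=[N:3]/[H])[O:5][CH:9](N)O`. O5 bridges C7 and C9. C9-O5 drops to a single bond. C9 bears the amino group, a hydroxyl group, Ha and O5. C7 keeps its methyl group and its double bond to nitrogen, and bears O5 where Ha stood. The product has no ring as drawn.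
B: What barrier belongs to the ring of four?
A: This step has a barrier of 67.7 kcal/mol for step 2. The back reaction has a reverse barrier of 69.2 kcal/mol for step 2. Between the two sides stands a reaction energy of -1.6 kcal/mol for step 2.
B: And the bonds in that picture?
A: The forming bonds show an Ha-C9 bond order of 0.51 at the saddle point of step 2 and a C7-O5 bond order of 0.33. The breaking bond shows a C7-Ha bond order of 0.32, beside a C9-O5 bond order of 1.17. In distances the structure has Ha-C9 at 1.30 Å and C7-O5 at 1.92 Å and C7-Ha at 1.45 Å.
B: The last side is reached. Now the two steps laid end to end.
A: A word on the joining is due. The data set computed each step by itself, as a separate entry. Laying them end to end is our doing: one entry's product side is the next entry's reactant side, and its energies in the two entries agree within 0.05 kcal/mol. Nothing in the numbers says that a molecule would take this road.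
B: Where do the points lie on one scale?
A: The scale has the saddle point of step 1 lying 31.5 kcal/mol above the starting molecules and the products of step 1 lying 9.6 kcal/mol below the starting molecules. That side has two directions: the way on from the products of step 1, 67.7 kcal/mol to get over step 2's saddle point, is higher than the way back, 41.2 kcal/mol to get over step 1's.
B: On the two barriers: step 2 has the largest barrier, 67.7 kcal/mol, which is also the largest rise to any later saddle point: judged by electronic energy, it is the slowest step of this chain.
A: On the top of the profile: the saddle point of step 2, 58.1 kcal/mol above the starting molecules, is the highest point of this chain.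
B: On how that height is made up: step 2's barrier, 67.7 kcal/mol, is counted from the products of step 1, which lie 9.6 kcal/mol below the starting molecules: so the saddle point of step 2 lies 58.1 kcal/mol above the starting molecules.
A: And at the last side: this chain ends 11.2 kcal/mol below the starting molecules.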